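`CC[O:1][C@@:2]1(COC(C)(C)C)[N:3]=[N:9]1>>CC[O:1][C:2]COC(C)(C)C.[N:3]#[N:9]`

`CC[O:1][C@:2]1(C[Si](C)(C)C)[N:3]=[N:9]1>>CC[O:1][C:2]C[Si](C)(C)C.[N:3]#[N:9]`

Read from left to right, both reactions drawn here are of one class: each is a loss of dinitrogen from a diazirine to a carbene.

What stays the same in the tert-butoxy member and the trimethylsilyl member is the three-membered diazirine ring. Its carbon is C2, and its two nitrogens, N3 and N9, are joined to each other by a double bond and each to C2 by a single bond. C2 carries two further groups outside the ring. One is an ethoxy group, bound to C2 through its oxygen, O1, and it is identical in both members. The other is a methylene carbon, and that carbon carries the one group that is changed. In the tert-butoxy member it is a tert-butoxy group, attached through its oxygen; in the trimethylsilyl member it is a trimethylsilyl group, attached through silicon. So the changed group stands on the carbon next to C2, and is itself no reacting atom. In both reactions two bonds break, C2-N3 and C2-N9, and the ring opens. N3-N9, drawn double in the ring, is drawn triple in the product. The products are dinitrogen and a carbene, with C2 bound to O1 and to the methylene carbon. Each carbene keeps the changed group on that methylene carbon.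

For either member a barrier is the height above the reactant at its lowest located minimum; electronic energy and the gas phase hold for every barrier here; the energies at both levels rest on the geometries optimised at B3LYP-D3(BJ)/def2-SVP; gaps of 1.0 kcal/mol or less are left uncalled.

For the tert-butoxy member the barrier at B3LYP-D3(BJ)/def2-SVP is 25.6 kcal/mol, for the trimethylsilyl member it is 27.1 kcal/mol; between the two lies a gap of 1.5 kcal/mol, the tert-butoxy member being the lower.

At ωB97M-V/def2-TZVP the calculation gives 27.2 kcal/mol for the tert-butoxy member and 29.1 kcal/mol for the trimethylsilyl member: the tert-butoxy member has the lower one, by 1.9 kcal/mol.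

Going from B3LYP-D3(BJ)/def2-SVP to ωB97M-V/def2-TZVP, the barrier of the tert-butoxy member moves by +1.6 kcal/mol, that of the trimethylsilyl member by +2.0 kcal/mol: the gap (the trimethylsilyl member's barrier less the tert-butoxy member's) goes from +1.5 kcal/mol to +1.9 kcal/mol and so moves by 0.4 kcal/mol.

Among 102 counted pairs that 78 reactions of the class form, the sizes of the moves have these medians: 0.6 kcal/mol for a barrier, 0.6 kcal/mol for a gap; for eight of ten gaps the move is 1.2 kcal/mol or less; the order that is called at B3LYP-D3(BJ)/def2-SVP, in 60 pairs, stands at ωB97M-V/def2-TZVP in 58, is turned round in none and is too close to call in 2; the count holds this pair too.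

With a further pair of the class in view, the estimate of the gap at ωB97M-V/def2-TZVP is the gap at B3LYP-D3(BJ)/def2-SVP, to within 1.2 kcal/mol in eight cases of ten; the barriers themselves move no further in this class: 0.6 kcal/mol in the median against 0.6 kcal/mol; what is counted is how the change of level carries through a pair, not the error of either level.

Here the gap moves by 0.4 kcal/mol and so lies within the 1.2 kcal/mol that eight of ten keep; the order of the two holds, with the tert-butoxy member the lower at B3LYP-D3(BJ)/def2-SVP as at ωB97M-V/def2-TZVP.

How often such an estimate holds was counted on some computed cases of the class; for further cases it may hold less often.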